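I look at the drawing: `[CH:9]#[N+:7][NH-:6].C[C:5]#[C:4]c1cccc(F)c1>>C[c:5]1[nH:6][n:7][cH:9][c:4]1-c1cccc(F)c1`. I start with what sits on the reacting atoms. C9 is triply bonded to N7 and carries one hydrogen. N7 stands between C9 and N6 and has the formal plus charge. N6 has one hydrogen and the formal minus charge. On the other partner, C5 bears a methyl group. C4 bears a phenyl ring with fluorine meta to the alkyne carbon. Now the bonds. C9-C4 forms. N6-C5 forms. The product is a ring of five atoms, with the methyl group on the carbon next to N6 and the aryl ring on the carbon next to C9. The step drawn here, read from left to right, is a 1,3-dipolar cycloaddition of a nitrile imine to an alkyne.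

I want the height of the climb. From where do I count it? Does the height stay put when I change the method? And when I leave the vacuum for a continuum? I fix my convention now. The setting, unless another is named: electronic energy, ωB97M-V/def2-TZVP//B3LYP-D3(BJ)/def2-SVP, the gas phase, with a barrier measured from the separated molecules. The calculation assigns this saddle point a 10.9 kcal/mol barrier in electronic energy above the separated molecules at ωB97M-V/def2-TZVP//B3LYP-D3(BJ)/def2-SVP in the gas phase.

I move my zero to the minimum at the reactant end of the path. The same saddle point now carries a 15.4 kcal/mol barrier in electronic energy above the complex of the two partners at ωB97M-V/def2-TZVP//B3LYP-D3(BJ)/def2-SVP in the gas phase.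

I turn to the method that built the geometries. It assigns the saddle point an 8.4 kcal/mol barrier in electronic energy above the separated molecules at B3LYP-D3(BJ)/def2-SVP in the gas phase. How far apart do my two zeros lie with this method? Counted from the complex of the two partners the barrier in electronic energy at B3LYP-D3(BJ)/def2-SVP in the gas phase is 6.3 kcal/mol higher than counted from the separated molecules. Keep basis-set superposition in mind: with a double-zeta basis, partners that sit close use each other's basis functions, so the complex and the saddle point both come out a few kcal/mol too low relative to the separated molecules.

I note that and go on to the question of method. What does each one say about this saddle point? Keeping the structures of the saddle point and of the minima on both sides as B3LYP-D3(BJ)/def2-SVP gave them, the barrier in electronic energy above the separated molecules in the gas phase is 8.4 kcal/mol at B3LYP-D3(BJ)/def2-SVP, 13.0 kcal/mol at B3LYP/6-31G(d), 6.9 kcal/mol at B3LYP-D3(BJ)/6-31G(d), 9.4 kcal/mol at M06-2X/6-31G(d) and 10.9 kcal/mol at ωB97M-V/def2-TZVP. I take them one at a time against the method of the geometries. My first comparison: set against B3LYP-D3(BJ)/def2-SVP, B3LYP/6-31G(d)//B3LYP-D3(BJ)/def2-SVP raises the barrier, counted from the separated molecules, by 4.6 kcal/mol; both barriers are in electronic energy in the gas phase. My second comparison: set against B3LYP-D3(BJ)/def2-SVP, B3LYP-D3(BJ)/6-31G(d)//B3LYP-D3(BJ)/def2-SVP lowers the barrier, counted from the separated molecules, by 1.5 kcal/mol; both barriers are in electronic energy in the gas phase. My third comparison: set against B3LYP-D3(BJ)/def2-SVP, M06-2X/6-31G(d)//B3LYP-D3(BJ)/def2-SVP moves the barrier, counted from the separated molecules, by 1.0 kcal/mol: the two values count as about the same; both barriers are in electronic energy in the gas phase.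

One question remains, the medium. I have two solvents and two continuum models for each. I begin with the first solvent: the barrier, counted from the separated molecules, rises by 2.6 kcal/mol on the way from the gas phase into a conductor-like polarizable continuum model of acetonitrile, at B3LYP-D3(BJ)/def2-SVP, in electronic energy, and the barrier, counted from the separated molecules, rises by 2.0 kcal/mol on the way from the gas phase into the SMD (solvation model based on density) continuum model of acetonitrile, at B3LYP-D3(BJ)/def2-SVP, in electronic energy. I go on to the second solvent: the barrier, counted from the separated molecules, rises by 1.5 kcal/mol on the way from the gas phase into a conductor-like polarizable continuum model of toluene, at B3LYP-D3(BJ)/def2-SVP, in electronic energy, and the barrier, counted from the separated molecules, rises by 1.1 kcal/mol on the way from the gas phase into the SMD (solvation model based on density) continuum model of toluene, at B3LYP-D3(BJ)/def2-SVP, in electronic energy.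

Where does the step lead? I close the ring and look at the far end of the path. The step shows a -100.7 kcal/mol reaction energy in electronic energy between the minima at the two ends of the path at B3LYP-D3(BJ)/def2-SVP in the gas phase. The calculation gives a -104.8 kcal/mol reaction energy in electronic energy between the minima at the two ends of the path at ωB97M-V/def2-TZVP//B3LYP-D3(BJ)/def2-SVP in the gas phase.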